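Which number is "the barrier" of this step, when several can be quoted for one saddle point?

Start with the drawing: `C/[CH:4]=[CH:5]/[CH:6]=[CH:9]/Cl.COC(=O)C[CH:8]=[O:1]>>COC(=O)C[C@H:8]1[C@H:4](C)[CH:5]=[CH:6][C@H:9](Cl)[O:1]1`. A methyl group sits on C4 at one end of the diene chain and a chlorine sits on C9 at the other. C8, the aldehyde carbon, carries a methylene that links it to the ester group. The bonds C4-C8 and C9-O1 form. C5-C6 rises to a double bond, while C4-C5, C6-C9 and C8-O1 each drop to a single bond. As drawn, from left to right, this step is a hetero-Diels-Alder reaction of a diene with a heterodienophile.

The forecaster reasoned that the methylene would insulate the aldehyde from the ester group. It thought the diene would be neither strongly nucleophilic nor strongly deactivated. The forecaster expected a poorly matched pairing with a barrier typical of an uncatalysed reaction of a carbonyl group. For the reaction energy it reasoned that the new carbon-oxygen sigma bond would favour the product, while the lost diene conjugation and the strong carbonyl pi bond would temper the gain. It expected a downhill step.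

Start from one convention: the setting, unless another is named: electronic energy, ωB97M-V/def2-TZVP//B3LYP-D3(BJ)/def2-SVP, the gas phase, with a barrier measured from the separated molecules. The transition state computed for this step is the exo one. The calculation gives a 27.1 kcal/mol barrier in electronic energy above the separated molecules at ωB97M-V/def2-TZVP//B3LYP-D3(BJ)/def2-SVP in the gas phase. The blind forecast of 25.0 kcal/mol for the barrier in electronic energy above the separated molecules at ωB97M-V/def2-TZVP//B3LYP-D3(BJ)/def2-SVP in the gas phase turned out 2.1 kcal/mol too low.

Now walk through the kinds of energy. The first correction brings a 29.2 kcal/mol barrier in electronic energy with zero-point energy above the separated molecules at ωB97M-V/def2-TZVP//B3LYP-D3(BJ)/def2-SVP in the gas phase. Next stands a 28.2 kcal/mol barrier in enthalpy above the separated molecules at ωB97M-V/def2-TZVP//B3LYP-D3(BJ)/def2-SVP in the gas phase. The step to thermal statistics brings a 42.6 kcal/mol barrier in free energy (harmonic, 1 atm) above the separated molecules at ωB97M-V/def2-TZVP//B3LYP-D3(BJ)/def2-SVP in the gas phase. The next refinement brings a 43.5 kcal/mol barrier in free energy (low modes after Grimme, 1 atm) above the separated molecules at ωB97M-V/def2-TZVP//B3LYP-D3(BJ)/def2-SVP in the gas phase.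

A standard state fixes the concentration or pressure at which each species is counted, and for a dissolved species this is a molar concentration in place of a gas pressure. Changing only that state yields a 40.7 kcal/mol barrier in free energy (harmonic, 1 M) above the separated molecules at ωB97M-V/def2-TZVP//B3LYP-D3(BJ)/def2-SVP in the gas phase. Its counterpart with the other treatment of the soft vibrations is a 41.6 kcal/mol barrier in free energy (low modes after Grimme, 1 M) above the separated molecules at ωB97M-V/def2-TZVP//B3LYP-D3(BJ)/def2-SVP in the gas phase.

Then there is the zero of the count. The two partners also form a complex, and that starting point yields a 30.2 kcal/mol barrier in electronic energy above the complex of the two partners at ωB97M-V/def2-TZVP//B3LYP-D3(BJ)/def2-SVP in the gas phase. The same zero carries a 33.8 kcal/mol barrier in free energy (low modes after Grimme, 1 atm) above the complex of the two partners at ωB97M-V/def2-TZVP//B3LYP-D3(BJ)/def2-SVP in the gas phase.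

How far apart do the two zeros lie?

Counted from the complex of the two partners the barrier in electronic energy at B3LYP-D3(BJ)/def2-SVP in the gas phase is 4.7 kcal/mol higher than counted from the separated molecules. The depth of the complex is no sharp number here: in a double-zeta basis close partners borrow each other's basis functions, and that lowers both the complex and the transition state by a few kcal/mol against the separated molecules.

Where does the step lead?

The path has a reaction energy that comes to -28.9 kcal/mol in electronic energy between the minima at the two ends of the path at ωB97M-V/def2-TZVP//B3LYP-D3(BJ)/def2-SVP in the gas phase. It also has a reaction energy that comes to -26.5 kcal/mol in electronic energy between the minima at the two ends of the path at B3LYP-D3(BJ)/def2-SVP in the gas phase. The two sides show a reaction energy that comes to -32.2 kcal/mol in electronic energy between the separate, relaxed molecules of the two sides at ωB97M-V/def2-TZVP//B3LYP-D3(BJ)/def2-SVP in the gas phase. The blind forecast of -18.0 kcal/mol for the reaction energy in electronic energy between the separate, relaxed molecules of the two sides at ωB97M-V/def2-TZVP//B3LYP-D3(BJ)/def2-SVP in the gas phase turned out 14.2 kcal/mol too high.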